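`O=[C:5]=[CH:7]F.COC(=O)OC[CH:2]=[O:3]`

In both reactions the aldehyde `COC(=O)OC[CH:2]=[O:3]` meets a ketene, and the one change is the group on C7, the end carbon of the ketene. The fluoro member has a fluorine atom there, in `O=[C:5]=[CH:7]F`, and the trifluoromethyl member has a trifluoromethyl group, in `O=[C:5]=[CH:7]C(F)(F)F`. C7 is itself a reacting atom. C7-C2 forms and C5-O3 forms, while C7-C5 drops to a single bond and C2-O3 drops to a single bond. On the aldehyde side, C2 carries a methylene group with a carbonate arm in both members. Each reaction closes a four-membered lactone.

What should the group on C7 do to the barrier? The forecaster expected two effects to pull against each other. It reasoned that the trifluoromethyl group should pull electrons harder and make C5 the better acceptor for O3. The forecaster thought that fluorine would give part of its pull back through its lone pairs. On that count alone the trifluoromethyl member should have the lower barrier. The forecaster also reasoned that the trifluoromethyl group would stand in the way of C2 as it arrives at C7. A fluorine atom should hardly obstruct that approach. The forecaster judged the second effect to outweigh the first. It concluded that the fluoro member should have the lower barrier, and it guessed a size for the gap.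

Unless something else is named, an energy here is an electronic energy at ωB97M-V/def2-TZVP on geometries from B3LYP-D3(BJ)/def2-SVP in the gas phase, and a barrier is counted from the separated molecules. The blind forecast that the fluoro member would have the lower barrier holds: the barrier in electronic energy above the separated molecules at ωB97M-V/def2-TZVP//B3LYP-D3(BJ)/def2-SVP in the gas phase for the trifluoromethyl member, 23.4 kcal/mol, is higher than that for the fluoro member, 12.1 kcal/mol. On the size of the difference, the blind forecast of 2.0 kcal/mol for the gap by which the fluoro member would lie below the other, both barriers taken in electronic energy above the separated molecules at ωB97M-V/def2-TZVP//B3LYP-D3(BJ)/def2-SVP in the gas phase, came out 9.3 kcal/mol too small. In the calculation, the barrier in electronic energy above the separated molecules at ωB97M-V/def2-TZVP//B3LYP-D3(BJ)/def2-SVP in the gas phase of the trifluoromethyl member lies 11.3 kcal/mol above that of the fluoro member.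

What do the two transition states look like? Bond orders are Wiberg bond orders in the IAO basis, at B3LYP-D3(BJ)/def2-SVP. The group stands on C7. The bond to ask about next is C7-C2, and here the share of its change in bond order that C7-C2 has made at the transition state of the trifluoromethyl member, 35%, is larger than that at the transition state of the fluoro member, 26%. Then comes C5-O3, at the central carbon of the ketene, where the share of its change in bond order that C5-O3 has made at the transition state of the fluoro member, 36%, is smaller than that at the transition state of the trifluoromethyl member, 51%. For the pair, the mean share of their change in bond order that the two forming bonds have made at the transition state of the fluoro member, 31%, is smaller than that at the transition state of the trifluoromethyl member, 43%.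

Where does each saddle point stand on its path? The transition state of the fluoro member is early, and the transition state of the trifluoromethyl member is central.

How evenly do the forming bonds change? The synchronicity at the transition state of the fluoro member, 0.84, and that at the transition state of the trifluoromethyl member, 0.81, are about the same.

Where does each step end? The reaction energy in electronic energy between the separate, relaxed molecules of the two sides at ωB97M-V/def2-TZVP//B3LYP-D3(BJ)/def2-SVP in the gas phase for the trifluoromethyl member, -33.4 kcal/mol, is higher than that for the fluoro member, -46.0 kcal/mol.

The method of the geometries has its own pair of barriers: the barrier in electronic energy above the separated molecules at B3LYP-D3(BJ)/def2-SVP in the gas phase for the fluoro member, 7.6 kcal/mol, is lower than that for the trifluoromethyl member, 18.2 kcal/mol.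

Does the progress of C5-O3 go along with the barrier here?

In this pair the lower barrier in electronic energy above the separated molecules at ωB97M-V/def2-TZVP//B3LYP-D3(BJ)/def2-SVP in the gas phase goes with the smaller share of its change in bond order that C5-O3 has made at the transition state.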